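The bonds to make and break in `Cl[C:8]([CH+]/C=[CH:2]/[c:1]1ccccc1)=[CH2:3]>>Cl[C+:8]1C=C[C@@H:2]([c:1]2ccccc2)[CH2:3]1`: C3-C2 forms and C3-C8 drops to a single bond, as does the double bond between C2 and its unlabelled neighbour. The step drawn here, read from left to right, is a 4 pi electrocyclic ring closure of a pentadienyl cation.

Now the reactant, `[CH2:3]=[C:8](Cl)[CH+]/C=[CH:2]/[c:1]1ccccc1`. It is an open chain of five carbons with a formal positive charge on the middle one, which has no label. One end of the chain is C3, a methylene carbon joined by a double bond to C8. C8 carries a chlorine atom and is bonded to the cationic carbon. On the other side of the cationic carbon stands a second unlabelled carbon, joined by a double bond to C2. C2 is the other end of the chain: it carries one hydrogen and a phenyl group, attached through the ring carbon C1. The double bond at C2 is drawn trans. C3 and C2 are the two chain ends, and these are the atoms that get joined. No atom leaves and none arrives, so reactant and product are isomers, each with a single positive charge.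

The product, `Cl[C+:8]1C=C[C@@H:2]([c:1]2ccccc2)[CH2:3]1`, has a new five-membered ring made of C3, C2, the two unlabelled carbons and C8. New in it are the C3-C2 bond, a double bond between the two unlabelled carbons, and the formal positive charge on C8, which now bears the chlorine atom and two ring bonds. C2 is now a stereocentre, carrying hydrogen and the phenyl group, and C3 is a ring methylene between C2 and C8.

Geometries from B3LYP-D3(BJ)/def2-SVP; on them electronic energies in the gas phase, barriers from the reactant at its lowest located minimum. -0.1 kcal/mol: by so much this step's barrier moves from B3LYP-D3(BJ)/def2-SVP, 17.7 kcal/mol, to B3LYP-D3(BJ)/def2-TZVP, 17.6 kcal/mol. Eight of ten of the 188 steps of its class computed alike show a move between -0.8 kcal/mol and +0.4 kcal/mol, with a median of 0.0 kcal/mol: this step lies inside that span. A small median move, 0.0 kcal/mol: what counts on a next step of this class computed alike is the allowance, 0.8 kcal/mol around the barrier at B3LYP-D3(BJ)/def2-SVP with the median added: it held in eight of ten or more of these steps. For this step too the sum came within the allowance: 17.7 kcal/mol, 0.1 kcal/mol from its barrier at B3LYP-D3(BJ)/def2-TZVP; taken as it is, the barrier at B3LYP-D3(BJ)/def2-SVP misses that at B3LYP-D3(BJ)/def2-TZVP by 0.1 kcal/mol; this step is one of the 188 steps counted.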